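Student: At its transition state, how far has this step come?

Tutor: Begin with the step as drawn: `[F:2][C:9][Cl:1].CC(C)C[SiH3:4]>>CC(C)C[SiH2:4][C@@H:9]([F:2])[Cl:1]`. The step drawn here, read from left to right, is an insertion of a singlet carbene into the Si-H bond of a hydrosilane. Partner A is `[F:2][C:9][Cl:1]`, which bears Cl1, F2 and C9, and partner B is `CC(C)C[SiH3:4]`, which bears Si4 and H4.

Now read the two sides of the drawing. On the left, C9 carries just F2 and Cl1, while Si4 carries the branched alkyl chain and three hydrogens, H4 among them. On the right, C9 bears four atoms: Si4, the former H4, F2 and Cl1. Si4 keeps its chain and two hydrogens. So two bonds form and one breaks: C9-Si4 forms, C9-H4 forms, and Si4-H4 breaks. Both new bonds end on C9. That leaves several open questions. How long are these three bonds at the saddle point? How far has each one changed? Which partner gives up charge? How high is the climb, and where does the path end?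

Take the geometry to begin with. The optimised saddle point has C9-Si4 at 2.20 Å and C9-H4 at 1.79 Å and Si4-H4 at 1.56 Å at the transition state. For scale, the path has Si4-H4 measuring 1.50 Å at the reactant end of the path, C9-Si4 measuring 1.92 Å at the product end of the path and C9-H4 measuring 1.10 Å.

To put each bond on a common scale, we turn to bond orders, and charges are IAO charges and bond orders are Wiberg bond orders in the IAO basis, at B3LYP-D3(BJ)/def2-SVP. C9-Si4 has made 47% of its change in bond order at the transition state; C9-H4 has made 33% of its change in bond order; Si4-H4 has made 35% of its change in bond order. What about the hydrogen on its way across? Si4-H4 and C9-H4 are about equally far along at the transition state. Do the changes come in one stretch or in several? Along the path the bonds change in one stage. That brings us to your question: on average the three forming and breaking bonds stand at 38% of their change in bond order at the transition state, and the transition state is early.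

Which way does charge move? At this point, partner B has given up 0.13 e of charge at the transition state, and partner A has taken up 0.13 e of charge at the transition state. The frontier orbitals offer a second view of the same question: the gap from the HOMO of partner A to the LUMO of partner B at B3LYP-D3(BJ)/def2-SVP, 8.6 eV, is larger than the gap from the HOMO of partner B to the LUMO of partner A at B3LYP-D3(BJ)/def2-SVP, 5.2 eV.

Now the energies. What follows is free energy (low modes after Grimme, 1 M) at ωB97M-V/def2-TZVP on geometries from B3LYP-D3(BJ)/def2-SVP in the gas phase, with each barrier counted from the complex of the two partners, wherever nothing else is named. How high is the climb? The calculation gives a 9.6 kcal/mol barrier above the complex of the two partners, in free energy (low modes after Grimme, 1 M) at ωB97M-V/def2-TZVP//B3LYP-D3(BJ)/def2-SVP in the gas phase.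

What does bending each partner into shape cost? By the computed terms, the 0.3 kcal/mol of electronic energy to distort partner A, the 5.9 kcal/mol of electronic energy to distort partner B and the electronic interaction energy of -3.3 kcal/mol between them add up to the barrier of 2.9 kcal/mol in electronic energy above the separated molecules at B3LYP-D3(BJ)/def2-SVP in the gas phase.

And where does the step end? The path arrives at the product with a reaction energy that comes to -61.1 kcal/mol between the minima at the two ends of the path, in free energy (low modes after Grimme, 1 M) at ωB97M-V/def2-TZVP//B3LYP-D3(BJ)/def2-SVP in the gas phase.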